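Start with the bonds to be made and broken in `C/[C:1](O)=[C:9](C)/[CH:8]=[CH:5]/N>>C[C@@:1]1(O)[C:9](C)=[CH:8][C@@H:5]1N`: C1-C5 forms, C1-C9 drops to a single bond, C9-C8 rises to a double bond and C8-C5 drops to a single bond. The class of this step gathers steps that start from one molecule, drawn from a public data set and recomputed alike, in each of which, as here, a carbon-carbon bond forms, a carbon-carbon single bond becomes a double bond and two carbon-carbon double bonds become single bonds. In the steps of one class the same bonds change and the same ones share an atom; the members have at most 10 non-hydrogen atoms.

What do you have at the start? An open chain of four carbons, C1, C9, C8 and C5, drawn as a diene: double bonds at C1-C9 and C8-C5, joined through the single bond C9-C8, and the drawing fixes the geometry at both double bonds. What sits on those carbons? C1 carries a methyl group and a hydroxyl group, which makes it the enol end of the chain. C9 carries a second methyl group, and C8 carries one hydrogen. C5 carries one hydrogen and an amino group, the enamine end.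

And the product? It is a cyclobutene, a carbon ring of four atoms closed by C1-C5, with its one double bond at C9-C8. C1 now bears the methyl group, the hydroxyl group and the ring bonds to C9 and C5, and C5 bears the amino group, its hydrogen and the ring bonds to C8 and C1. You can read both as new stereocentres, each drawn with a set configuration.

The geometries come from B3LYP-D3(BJ)/def2-SVP; the barriers, electronic energies in the gas phase, count from the minimum at the reactant end of the path. This step's barrier reads 44.7 kcal/mol at B3LYP/def2-SVP and 43.9 kcal/mol at B3LYP-D3(BJ)/def2-SVP, a move by -0.8 kcal/mol. The 388 steps of its class computed alike show -0.5 kcal/mol in the median for that change, eight of ten between -1.2 kcal/mol and +0.1 kcal/mol: this step lies inside that span. The class's median move is small, -0.5 kcal/mol, so it is the allowance that counts; for a next step computed alike expect the barrier at B3LYP-D3(BJ)/def2-SVP within 0.7 kcal/mol of its barrier at B3LYP/def2-SVP plus the class's median: in the class itself that held for eight of ten or more of the steps. If nothing is added, this step's barrier at B3LYP/def2-SVP is 0.8 kcal/mol off the one at B3LYP-D3(BJ)/def2-SVP; the class's median added gives a sum of 44.2 kcal/mol, 0.3 kcal/mol away: within the allowance. This step is itself among the 388 steps counted.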